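Read the drawing before anything else: `CC(=O)[C:3]1=[CH:5][CH:4]=[C:2](C)[CH2:7][S:1](=O)(=O)[CH2:6]1>>CC(=O)[C:3](/[CH:5]=[CH:4]\[C:2](C)=[CH2:7])=[CH2:6].O=[S:1]=O`. The ring of the reactant is seven-membered. S1 carries two oxygens and sits between two methylene carbons, C6 and C7. Their neighbours differ: C6 is attached to C3, which bears the acetyl group, and C7 is attached to C2, which bears a methyl group. The two ring double bonds run from C3 to C5 and from C4 to C2.

The step drawn here, read from left to right, is a cheletropic loss of sulfur dioxide from a 2,7-dihydrothiepine 1,1-dioxide to a hexa-1,3,5-triene whose middle double bond is cis along the chain.

Bookkeeping from the structures: two bonds break, C7-S1 and C6-S1, and no new pair of atoms gets bonded. The carbon chain then has to reorganise. C7-C2, C4-C5 and C3-C6 each rise to a double bond, while C2-C4 and C5-C3 each drop to a single bond. So the open questions are these. Do the two carbon-sulfur bonds go at one moment, or does one go ahead of the other? Does the acetyl side differ from the methyl side? Where does the saddle point lie between the two ends?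

The bond orders are of Wiberg's kind, in the IAO basis and the charges are IAO charges, at B3LYP-D3(BJ)/def2-SVP.

At the start the calculation has C7-S1 at 1.84 Å at the reactant end of the path and C6-S1 at 1.84 Å. The optimised saddle point has C7-S1 at 2.17 Å and C6-S1 at 2.54 Å at the transition state. In bond order, the bond order of C6-S1 at the transition state, 0.19, is smaller than that of C7-S1, 0.39. How far has each come? C6-S1 stands at 74% of its change in bond order at the transition state, and C7-S1 stands at 50% of its change in bond order. As for the sequence, along the path C7-S1 lags behind C6-S1.

What about the carbon chain at that point? The three bonds that end up double show a bond order of 1.54 for C3-C6 at the transition state, a bond order of 1.38 for C7-C2 and a bond order of 1.56 for C4-C5. The two that end up single show a bond order of 1.24 for C5-C3 and a bond order of 1.30 for C2-C4.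

Which way do the electrons move as sulfur parts from the carbons? S1 holds 1.92 e on S1 at the reactant end of the path, then 1.48 e on S1 at the transition state. For C6 the pair is -0.45 e on C6 at the reactant end of the path, then -0.27 e on C6 at the transition state. For C7 it is -0.45 e on C7 at the reactant end of the path, then -0.36 e on C7 at the transition state.

Now the position on the path. On average the two breaking bonds stand at 62% of their change in bond order, and the transition state is late. Is there any stop on the way? The path runs in one stage.

Last, the energies: how high is the climb, and where does the step end? Barriers are counted from the minimum at the reactant end of the path; unless something else is named they are given in free energy (low modes after Grimme, 1 atm), in the gas phase, at PBE0-D3(BJ)/def2-SVP//B3LYP-D3(BJ)/def2-SVP. The climb comes out as a barrier of 27.2 kcal/mol at PBE0-D3(BJ)/def2-SVP//B3LYP-D3(BJ)/def2-SVP in the gas phase, in free energy (low modes after Grimme, 1 atm), above the minimum at the reactant end of the path. The end of the step lies at a reaction energy of 19.2 kcal/mol at PBE0-D3(BJ)/def2-SVP//B3LYP-D3(BJ)/def2-SVP in the gas phase, in free energy (low modes after Grimme, 1 atm), between the minima at the two ends of the path.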